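Take only what is drawn: `c1ccc2c(CC([C@@H]3C(=O)N([C@H:5](C(=O)N3)CC(C)C)[C@H](C(=O)N3CCOCC3)c3nc(oc3)C)C2)c1.C1(=O)[N:2]([O:1])C(c2c1cccc2)=O>>N1[C@@H](C(N([C:5](CC(C)C)C1=O)[C@H](C(N1CCOCC1)=O)c1nc(oc1)C)=O)C1Cc2c(C1)cccc2.O=C1c2c(C(=O)[N:2]1[OH:1])cccc2`. C5 is a ring carbon of the substrate. It carries H5, an isobutyl group, a ring carbonyl carbon and a ring nitrogen. That nitrogen is acylated, and it bears the substituent that holds the morpholine amide and the methyloxazole. In the phthalimide oxyl, the radical oxygen O1 stands on N2, and N2 lies between two carbonyl groups.

What must change? C5-H5 breaks and H5-O1 forms. Read left to right, the step is a hydrogen atom transfer to the phthalimide N-oxyl radical.

What can be argued before any number exists? The forecaster was given the structures, the changing bonds, the method and what was asked, but no number. The forecaster reasoned that the radical on C5 would draw on the lone pair of the ring nitrogen and on the adjacent carbonyl group. It expected a carbon-hydrogen bond considerably weaker than that of an ordinary tertiary alkane. The forecaster argued that the acylated nitrogen would donate less and give the oxyl less polar assistance. It expected the approach to a tertiary centre to cost something as well. It thought that delocalisation at the saddle point would be incomplete, and that this would add to the intrinsic barrier. The forecaster concluded with one figure for the barrier. It thought the oxygen-hydrogen distance would stay a little shorter than the carbon-hydrogen distance because that bond should be intrinsically shorter.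

A drawing settles no length, so the geometry has to be checked first. What are the two bonds like away from the transition state? For scale, the optimised structures show a C5-H5 distance of 1.09 Å at the reactant end and H5-O1 measuring 0.97 Å at the product end of the path. And at the transition state? The calculation has lengths of 1.27 Å for H5-O1 and 1.30 Å for C5-H5 at the transition state. The guess of 1.24 Å for H5-O1 ended up 0.03 Å too short. For the other bond, the guess of 1.28 Å for C5-H5 ended up 0.02 Å too short.

Does the oxyl's own bond to nitrogen stay as it was? The optimised structures show an N2-O1 separation of 1.25 Å at the reactant end of the path, N2-O1 measuring 1.32 Å in the transition state and N2-O1 measuring 1.37 Å at the path's end.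

An energy means nothing until its terms are stated. Barriers are counted from the complex of both partners, as gas-phase free energy (low modes after Grimme, 1 atm and 298 K). The neural network potential OrbMol v2 provided both energies and geometries. The potential was trained to match ωB97M-V/def2-TZVPD. A small network taught on like steps at the potential's target DFT level adjusted the electronic energies and left the geometries unchanged.

How high is the step, then? It faces a barrier that comes to 19.6 kcal/mol. The blind guess of 14.0 kcal/mol for the barrier ended up 5.6 kcal/mol too low. The barrier is counted from a single conformer and arrangement of the partners, and a lower one is not ruled out.

One question remains: how do the two sides of the step compare? The computation yields an energy change of 1.2 kcal/mol between the path's two minima, where the products remain together as one complex. The thermal terms were taken from the uncorrected potential.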